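I start with what is drawn. The diene `[CH2:1]=[CH:6]/[CH:4]=[CH:3]/Br` carries bromine on C3. C3 is double-bonded to C4, C4 is linked to C6, and C6 is double-bonded to the methylene end C1. The aldehyde `CC(C)[CH:2]=[O:8]` has an isopropyl group on its carbonyl carbon C2, and O8 is the carbonyl oxygen. The product is `CC(C)[C@@H]1CC=C[C@@H](Br)O1`, a six-membered ring with one oxygen in it.

I go through the bonds. C1-C2 forms. C3-O8 forms. C6-C4 rises to a double bond. C1-C6 drops to a single bond. C4-C3 drops to a single bond. C2-O8 drops to a single bond. So bromine ends up on the carbon next to the ring oxygen, and the isopropyl group on the carbon at the oxygen's other side. At the saddle point the reacting atoms form a ring of six atoms, and the approach is exo.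

Now I need an energy, and a convention comes with it: unless something else is named, an energy here is an electronic energy at B3LYP-D3(BJ)/def2-SVP in the gas phase, and a barrier is counted from the separated molecules. The geometries come from B3LYP-D3(BJ)/def2-SVP. How high is the barrier there? The calculation finds a 22.4 kcal/mol barrier in electronic energy above the separated molecules at B3LYP-D3(BJ)/def2-SVP in the gas phase. What does the step give back? I note a -33.5 kcal/mol reaction energy in electronic energy between the separate, relaxed molecules of the two sides at B3LYP-D3(BJ)/def2-SVP in the gas phase.

How does the number differ at other levels on these geometries? I take the levels with the same basis set as a start. One single point yields a 30.8 kcal/mol barrier in electronic energy above the separated molecules at B3LYP/def2-SVP//B3LYP-D3(BJ)/def2-SVP in the gas phase. As for the shift, set against B3LYP-D3(BJ)/def2-SVP, B3LYP/def2-SVP//B3LYP-D3(BJ)/def2-SVP raises the barrier, counted from the separated molecules, by 8.4 kcal/mol, both in electronic energy in the gas phase. Next I write down a 20.5 kcal/mol barrier in electronic energy above the separated molecules at PBE0-D3(BJ)/def2-SVP//B3LYP-D3(BJ)/def2-SVP in the gas phase. Here set against B3LYP-D3(BJ)/def2-SVP, PBE0-D3(BJ)/def2-SVP//B3LYP-D3(BJ)/def2-SVP lowers the barrier, counted from the separated molecules, by 2.0 kcal/mol, both in electronic energy in the gas phase.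

Then the levels with the other basis set. I get a 27.3 kcal/mol barrier in electronic energy above the separated molecules at M06-2X/def2-TZVP//B3LYP-D3(BJ)/def2-SVP in the gas phase. For this level, set against B3LYP-D3(BJ)/def2-SVP, M06-2X/def2-TZVP//B3LYP-D3(BJ)/def2-SVP raises the barrier, counted from the separated molecules, by 4.8 kcal/mol, both in electronic energy in the gas phase. Two remain. For one of them, set against B3LYP-D3(BJ)/def2-SVP, ωB97X-D/def2-TZVP//B3LYP-D3(BJ)/def2-SVP raises the barrier, counted from the separated molecules, by 6.0 kcal/mol, both in electronic energy in the gas phase. For the other, set against B3LYP-D3(BJ)/def2-SVP, ωB97M-V/def2-TZVP//B3LYP-D3(BJ)/def2-SVP raises the barrier, counted from the separated molecules, by 4.5 kcal/mol, both in electronic energy in the gas phase.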